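`CCCc1ccc(/[C:5]([N:4]=[N+:3]=[N-:7])=[N:8]\C)cc1`

A: C5 carries a para-propylphenyl group. N8, doubly bonded to C5, bears a methyl group. N4, also on C5, starts the open chain N4, N3, N7, with a positive charge drawn on N3 and a negative one on N7. The reaction as drawn is `CCCc1ccc(/[C:5]([N:4]=[N+:3]=[N-:7])=[N:8]\C)cc1>>CCCc1ccc(-[c:5]2[n:4][n:3][n:7][n:8]2C)cc1`.

B: Both sides hold the same atoms, with nothing gained or lost. What kind of step is this?

A: The step drawn here, read from left to right, is an azide-tetrazole ring closure.

B: Then read the bonds off the two drawings. What is new on the right?

A: N8-N7 forms. It joins the end of the chain to the nitrogen that bears the methyl group. Nothing is drawn as breaking.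

B: What does the right-hand drawing hold?

A: A five-membered ring with four nitrogens and one carbon. Going round it from C5, the atoms are N4, N3, N7 and N8, and N8 closes back onto C5. The para-propylphenyl group stays on C5, and the methyl group stays on N8. C5-N4, N8-C5 and N3-N7 are all ring bonds in that drawing.

B: That leaves the open questions. Does the path run in one stretch or pass through an intermediate? Where on it does the transition state stand? How high is the barrier?

A: We need the terms for the numbers. What follows is electronic energy at B3LYP-D3(BJ)/def2-SVP in the gas phase wherever nothing else is named, with each barrier counted from the minimum at the reactant end of the path. By bond order is meant the Wiberg bond order in the IAO basis, by charge the IAO charge. As for the shape, the path runs in one stage.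

B: Which pair of atoms do we watch on the way up?

A: N8 and N7, the two atoms of the one new bond. At 25% of the stretch of the path in which the bonds change the electronic energy at B3LYP-D3(BJ)/def2-SVP in the gas phase is 12.8 kcal/mol above the minimum at the reactant end of the path, with N8-N7 at 2.27 Å (bond order 0.26).

B: Where along that stretch does the transition state stand?

A: The transition state lies at 32% of the stretch of the path in which the bonds change. Judged by how far the bond changes have come, the transition state is early.

B: How high is it?

A: The computed path has a barrier in electronic energy above the minimum at the reactant end of the path at B3LYP-D3(BJ)/def2-SVP in the gas phase that comes to 13.0 kcal/mol. Beside it stands a barrier in electronic energy above the minimum at the reactant end of the path at ωB97M-V/def2-TZVP//B3LYP-D3(BJ)/def2-SVP in the gas phase that comes to 13.8 kcal/mol.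

B: Stay with the new bond. At what point of the stretch is it halfway through its change?

A: N8-N7 is half changed at 58% of the stretch of the path in which the bonds change.

B: Now go on to the other side of the transition state. Where do N8 and N7 stand close to the end of the stretch?

A: Here is the same pair again. At 98% of the stretch of the path in which the bonds change the electronic energy at B3LYP-D3(BJ)/def2-SVP in the gas phase is 12.6 kcal/mol below the minimum at the reactant end of the path, with N8-N7 at 1.44 Å (bond order 1.12). The point at 98% of that stretch is not the path's end: its energy stands 5.6 kcal/mol above the minimum at the product end of the path. Across the whole step the calculation gives a reaction energy of -18.2 kcal/mol in electronic energy between the minima at the two ends of the path at B3LYP-D3(BJ)/def2-SVP in the gas phase.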